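At the saddle point of the step below, how far have the two new ring bonds come, and what has it cost to get there? The reaction as drawn is `CC(=O)[CH:3]=[N+:5]=[N-:1].C/[N:4]=[CH:6]/CCC#N>>CC(=O)[C@@H:3]1[N:5]=[N:1][N:4](C)[C@H:6]1CCC#N`. As drawn, from left to right, this step is a 1,3-dipolar cycloaddition of a diazo compound to an imine. Partner A is `CC(=O)[CH:3]=[N+:5]=[N-:1]`, which bears N1, C3 and N5, and partner B is `C/[N:4]=[CH:6]/CCC#N`, which bears N4 and C6.

Start from the drawing. On partner A, C3 carries a hydrogen and a carbonyl group with its methyl group, and it is joined to N5, which is joined to the terminal nitrogen N1. On partner B, N4 carries a methyl group, and C6 carries a chain that ends in the cyano group. C3-C6 forms, N1-N4 forms, and a ring of five atoms closes through C3, N5, N1, N4 and C6. C3-N5 drops to a single bond, and C6-N4 drops to a single bond. The drawing leaves the sharing of this work open. Do both new bonds come equally far by the saddle point? Which way does electron density move between the partners? How much does each partner pay in bending?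

The reacting atoms form a ring of five atoms at the transition state, which is s-cis, with the oxygen of the carbonyl group on C3 on the same side of that group's bond to C3 as the double bond C3-N5. The optimised saddle point has 2.06 Å for C3-C6 and 2.08 Å for N1-N4 at the transition state. The finished ring has C3-C6 at 1.54 Å at the product end of the path and N1-N4 at 1.36 Å. By bond order is meant the Wiberg bond order in the IAO basis, by charge the IAO charge, at B3LYP-D3(BJ)/def2-SVP. The bond order of C3-C6 at the transition state, 0.46, is larger than that of N1-N4, 0.38. C3-C6 has covered 47% of the way to its product bond order at the transition state, and N1-N4 has covered 33% of the way to its product bond order. Within the two partners, the same structure has C3-N5 with a bond order of 1.14, C6-N4 with a bond order of 1.47 and N5-N1 with a bond order of 2.33. The two forming bonds have made 40% of their change in bond order on average, and the saddle point is early. The path runs in one stage.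

Two quantities bear on the direction of electron movement. Among the frontier orbitals, the gap from the HOMO of partner A to the LUMO of partner B at B3LYP-D3(BJ)/def2-SVP, 6.3 eV, is larger than the gap from the HOMO of partner B to the LUMO of partner A at B3LYP-D3(BJ)/def2-SVP, 5.1 eV. As for the charges, partner A has given up 0.08 e of charge at the transition state, and partner B has taken up 0.08 e of charge at the transition state.

How high is the climb to this structure? Barriers are counted from the complex of the two partners; unless something else is named they are given in electronic energy, in the gas phase, at ωB97M-V/def2-TZVP//B3LYP-D3(BJ)/def2-SVP. The calculation gives a 29.7 kcal/mol barrier in electronic energy above the complex of the two partners at ωB97M-V/def2-TZVP//B3LYP-D3(BJ)/def2-SVP in the gas phase. What does bending each partner into shape cost? In the calculation, the 28.6 kcal/mol of electronic energy to distort partner A, the 13.5 kcal/mol of electronic energy to distort partner B and the electronic interaction energy of -21.0 kcal/mol between them add up to the barrier of 21.1 kcal/mol in electronic energy above the separated molecules at B3LYP-D3(BJ)/def2-SVP in the gas phase. Where does the step end? The path closes at a reaction energy of -14.6 kcal/mol in electronic energy between the minima at the two ends of the path at ωB97M-V/def2-TZVP//B3LYP-D3(BJ)/def2-SVP in the gas phase.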